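How far along its path does the saddle point of the step `C[C:3](=[O:4])[C:6](C1CCC1)=[C:9]=[O:2].C[C:5]#[C:10]C>>C[c:3]1[o:4][c:5](C)[c:10](C)[c:9](=[O:2])[c:6]1C1CCC1` lie, and where does that place it among the steps of its class?

Two bonds have to be made, O4-C5 and C9-C10, and none has to be broken. The other changes are changes of bond order between atoms already joined. One reactant is the alpha-oxoketene `C[C:3](=[O:4])[C:6](=[C:9]=[O:2])C1CCC1`, in which C6 is double-bonded to C9, C9 is double-bonded to O2, and C6 is singly bonded to C3, the carbon of a ketone whose oxygen is O4. The other is the alkyne `C[C:5]#[C:10]C`, with a triple bond between C5 and C10. The product is `Cc1oc(C)c(C2CCC2)c(=O)c1C`, which has a six-membered ring with one oxygen atom in it and a carbonyl group on the ring.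

The step drawn here, read from left to right, is a [4+2] cycloaddition of an alpha-oxoketene with an alkyne to a 4H-pyran-4-one.

Read around the product, the ring atoms run C3, O4, C5, C10, C9, C6 and back to C3. The ketone oxygen O4 becomes the ring oxygen: O4-C5 forms, and O4-C3 drops to a single bond. At the other end of the alkyne, C9-C10 forms and joins the central ketene carbon to C10. C3-C6 rises to a double bond, C6-C9 drops to a single bond, and C5-C10 drops to a double bond. In the drawings C9 has a double bond to O2 on both sides of the arrow, and it ends as the carbonyl carbon of the ring.

Which groups stand at these atoms? C3 bears a methyl group. C6 bears a cyclobutyl group. That group is a four-membered ring of carbon atoms. C5 and C10 each bear one methyl group, and none of the labelled atoms carries a hydrogen. In the product, O4 has methyl-bearing carbons on both sides, C3 and C5. The carbonyl carbon C9 stands between C6, with its cyclobutyl group, and C10, with its methyl group.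

Energies are electronic, at B3LYP-D3(BJ)/def2-SVP in the gas phase, counted from the complex of the two partners; how far a bond has come means the share made of its change in Wiberg bond order between the path's two ends. 21.7 kcal/mol is the barrier, -56.4 kcal/mol the reaction energy. The saddle point in numbers: O4-C5 2.38 Å (bond order 0.10) and C9-C10 1.88 Å (bond order 0.46). The 102 steps of its class, computed alike, have a median of 24% for how far the two forming bonds have come at the saddle point, and eight of ten lie between 15% and 27%; here it is 27% on the mean: this step lies at the upper edge of that span, within a point of its end. Up to a reaction energy of -58.8 kcal/mol, their median, these steps make up the more downhill half, with saddle points at a median of 21%; the other half at 26%: in this class the bonds have come less far at the saddle points of the more downhill steps; this step is of the less downhill half. Three classes, computed alike and ordered by their median reaction energies, each with that median and, behind it, the median of how far the bonds have come at its saddle points: this step's class, 102 steps: -58.8 kcal/mol, 24%; a four-centre beta-elimination of a 2-substituted ethylsilane, 33 steps: -6.3 kcal/mol, 54%; an azide-tetrazole ring closure, 383 steps: +0.9 kcal/mol, 36%. Over the steps of this step's class the bond in O4-C5's place is the further along at the saddle point in 0 of every 100, the one in C9-C10's place in 81; in 19 the two are level or no call can be made; in this step C9-C10 is the further along. Eight of ten or more of the steps of this step's class keep within 9 points of its median; allow for as much on a next step of the class; less far the more downhill that next step is. At the more reliable ωB97M-V/def2-TZVP the median reaction energy for the azide-tetrazole ring closure would be about -5 kcal/mol in place of +0.9 kcal/mol, so over half of the steps counted for it are downhill, not uphill.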